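What changes, bond by bond, in this step, and what should I allow for on its barrier?

Look at what sits around the reacting atoms in the drawing: `CC(=O)N(C)[C@@H:5](C)[C:9](=O)[CH:4]=[N+:1]=[N-:7]>>CC(=O)N(C)[C@@H:5](C)[CH:4]=[C:9]=O.[N:1]#[N:7]`. The step drawn here, read from left to right, is a Wolff rearrangement.

Let us go through the reactant atom by atom. C9 is a ketone carbon: it carries its oxygen through a double bond and stands between C5 and C4. C5 is a stereocentre with four different substituents: a hydrogen, a methyl group, C9 and an amide nitrogen, which also bears a methyl group and an acetyl group. C4 carries a hydrogen and the diazo unit. In that unit, N1 is drawn with a formal positive charge and the terminal atom N7 with a formal negative charge. The bonds of the amide nitrogen and its acetyl group are drawn the same on both sides.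

Now to the bonds that do change. Two bonds break and one forms. C5-C9 breaks and C5-C4 forms, so the carbon C5 passes from C9 to the neighbouring carbon and takes its hydrogen, its methyl group and its amide nitrogen along. C4-N1 breaks, which releases N1 and N7 as a separate molecule of dinitrogen, with N1-N7 drawn as a triple bond and no formal charges left. C9-C4 rises to a double bond.

The new organic molecule is a ketene: C9 bears two double bonds, one to C4 and one to its oxygen, and C4 bears a hydrogen and C5. The stereo mark at C5 is drawn the same on both sides.

Geometries from B3LYP-D3(BJ)/def2-SVP; on them electronic energies in the gas phase, barriers from the reactant at its lowest located minimum. Between M06-2X/def2-TZVP and ωB97M-V/def2-TZVP this step's barrier moves by -3.8 kcal/mol: from 40.8 kcal/mol to 37.0 kcal/mol. In its class, 104 steps computed alike, the same change comes to -4.0 kcal/mol in the median and to between -4.3 kcal/mol and -3.7 kcal/mol in eight of ten: this step lies inside that span. The barrier at M06-2X/def2-TZVP with the class's median added came within 0.3 kcal/mol of the barrier at ωB97M-V/def2-TZVP in eight of ten or more of these steps: allow for as much on a next step of the class. For this step too the sum came within the allowance: 36.8 kcal/mol, 0.2 kcal/mol from its barrier at ωB97M-V/def2-TZVP; with nothing added the two barriers lie 3.8 kcal/mol apart; this step is one of the 104 steps counted.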